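The bonds to make in `C[C:4](C)=[S+:8][O-:9].FC[C:7]#[CH:1]>>C[C:4]1(C)[S:8][O:9][CH:1]=[C:7]1CF` are C4-C7 and O9-C1. No drawn bond breaks: C4-S8 drops to a single bond and C7-C1 drops to a double bond. The step drawn here, read from left to right, is a 1,3-dipolar cycloaddition of a sulfine (a thiocarbonyl oxide) to an alkyne. Partner A is `C[C:4](C)=[S+:8][O-:9]`, which bears C4, S8 and O9, and partner B is `[CH:1]#[C:7]CF`, which bears C1 and C7.

Two methyl groups sit on C4, a fluoromethyl group sits on C7, and C1 carries a hydrogen. C4 is joined to S8 by a double bond, and S8 carries O9. The product is a five-membered ring. How long are the two new bonds at the saddle point, and does the path pass through anything on the way there?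

The path has a single stage. The saddle point shows lengths of 2.35 Å for C4-C7 and 2.03 Å for O9-C1 at the transition state. The ring in the product has a C4-C7 distance of 1.52 Å at the product end of the path and an O9-C1 distance of 1.35 Å.

By bond order is meant the Wiberg bond order in the IAO basis, by charge the IAO charge, at B3LYP-D3(BJ)/def2-SVP. How far has each new bond come in that measure? C4-C7 has covered 30% of the way to its product bond order at the transition state, and O9-C1 has covered 32% of the way to its product bond order. Where does that place the saddle point between the two ends? O9-C1 and C4-C7 are about equally far along at the transition state, and the saddle point is early.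

Which pairing of frontier orbitals stands closer in energy? The gap from the HOMO of partner A to the LUMO of partner B at B3LYP-D3(BJ)/def2-SVP, 6.5 eV, is larger than the gap from the HOMO of partner B to the LUMO of partner A at B3LYP-D3(BJ)/def2-SVP, 6.0 eV.

What motion carries the structure across the saddle point? The optimised structure has a single imaginary frequency of 444i cm-1. How do the two new bonds share that motion? Of the stretching of the two forming bonds in the imaginary mode, C4-C7 makes up 47%, and of the stretching of the two forming bonds in the imaginary mode, O9-C1 makes up 53%.

How high is the climb? Unless something else is named, barriers are counted from the complex of the two partners and given in electronic energy with zero-point energy, in the gas phase, at ωB97M-V/def2-TZVP//B3LYP-D3(BJ)/def2-SVP. In the calculation the climb comes out as a barrier of 27.6 kcal/mol in electronic energy with zero-point energy above the complex of the two partners at ωB97M-V/def2-TZVP//B3LYP-D3(BJ)/def2-SVP in the gas phase.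

What does it cost to bend each partner into shape? The electronic distortion energy of partner B at B3LYP-D3(BJ)/def2-SVP in the gas phase, 10.4 kcal/mol, is smaller than that of partner A, 14.6 kcal/mol. How do those costs meet the interaction between the bent partners? The 14.6 kcal/mol of electronic energy to distort partner A, the 10.4 kcal/mol of electronic energy to distort partner B and the electronic interaction energy of -11.4 kcal/mol between them add up to the barrier of 13.6 kcal/mol in electronic energy above the separated molecules at B3LYP-D3(BJ)/def2-SVP in the gas phase.

Where does the step end? The calculation gives a reaction energy of -40.6 kcal/mol in electronic energy with zero-point energy between the minima at the two ends of the path at ωB97M-V/def2-TZVP//B3LYP-D3(BJ)/def2-SVP in the gas phase.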